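We write the step on the board: `COC(OC)[C:9]1=[C:2](OC)[CH2:7][N:4]=[N:5][CH2:1]1>>COC(OC)[C:9]([C:2](OC)=[CH2:7])=[CH2:1].[N:5]#[N:4]`. At first sight the forecaster reasoned that the departing dinitrogen should make the step strongly downhill. The step drawn here, read from left to right, is a retro-Diels-Alder loss of dinitrogen from a 3,6-dihydropyridazine to a diene.

Let us take our time and read the drawing. The ring of the reactant has six members. Its drawn double bonds are C9-C2 and N4-N5, and its saturated carbons are C1 and C7. C2 bears the methoxy group and C9 bears the dimethoxymethyl group. Two bonds break, C1-N5 and C7-N4. C1-C9 and C2-C7 rise to double bonds, C9-C2 drops to a single bond, and N4-N5 rises to a triple bond.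

Now back to the forecaster's train of thought. The forecaster inferred from the strong driving force an early transition state. It expected both carbon-nitrogen bonds to be only moderately stretched there. The methoxy group on C2 should donate into the developing double bond between C2 and C7. The forecaster concluded that C7-N4 should loosen more readily and be the longer of the two. The dimethoxymethyl group on C9 was thought to be only weakly perturbing, and C1-N5 should stay somewhat shorter. For the barrier, the forecaster expected mild heating to be enough for this loss of dinitrogen. The enol ether character of the ring should lower the cost further, and the acetal group should add little. The forecaster guessed one figure for the barrier and one length for each breaking bond.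

With that on the left of the board, we turn to the calculation. The path runs in one stage. We start with the geometry, and the optimised path has C1-N5 measuring 1.50 Å at the reactant end of the path and C1-N5 measuring 1.74 Å at the transition state. The forecast of 2.05 Å for C1-N5 is 0.31 Å longer than the calculated value. Across the ring, the path has C7-N4 measuring 1.51 Å at the reactant end of the path and C7-N4 measuring 1.91 Å at the transition state. The forecast of 2.18 Å for C7-N4 is 0.27 Å longer than the calculated value. Setting the two saddle-point values on one line, C7-N4 at the transition state, 1.91 Å, is longer than C1-N5, 1.74 Å.

We move from distances to electrons, and the bond orders are of Wiberg's kind, in the IAO basis and the charges are IAO charges. The two breaking bonds stand at C1-N5 with a bond order of 0.65 at the transition state and C7-N4 with a bond order of 0.56. Around the carbon chain we write down C1-C9 with a bond order of 1.24, C2-C7 with a bond order of 1.26 and C9-C2 with a bond order of 1.45. The nitrogen pair shows N4-N5 with a bond order of 2.33. Expressed as progress, C1-N5 has covered 33% of the way to its product bond order, and C7-N4 has covered 41% of the way to its product bond order. On average the two breaking bonds stand at 37% of their change in bond order. On where the transition state sits along the path, the blind forecast that the transition state would be early holds: this is an early transition state.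

Now the charges at the nitrogens: we write a charge of -0.10 e on N4 at the reactant end of the path beside a charge of -0.07 e on N4 at the transition state. Its neighbour gets the same treatment, with a charge of -0.09 e on N5 at the reactant end of the path beside a charge of -0.06 e on N5 at the transition state.

What remains is the energy, and the level is B3LYP-D3(BJ)/def2-SVP in the gas phase and the energies are given in electronic energy, unless something else is named; a barrier is counted from the reactant at its lowest located minimum. For the whole step the calculation reaches a reaction energy in electronic energy between the separate, relaxed molecules of the two sides at B3LYP-D3(BJ)/def2-SVP in the gas phase that comes to -33.0 kcal/mol. We then list the barriers, and the same structures offer a 10.6 kcal/mol barrier in electronic energy above the reactant at its lowest located minimum at B3LYP/6-31G(d)//B3LYP-D3(BJ)/def2-SVP in the gas phase. Beside it we put a 9.4 kcal/mol barrier in electronic energy above the reactant at its lowest located minimum at B3LYP-D3(BJ)/6-31G(d)//B3LYP-D3(BJ)/def2-SVP in the gas phase. The next entry is a 14.6 kcal/mol barrier in electronic energy above the reactant at its lowest located minimum at ωB97X-D/6-311+G(d,p)//B3LYP-D3(BJ)/def2-SVP in the gas phase. A continuum medium deserves a line of its own, and going from the gas phase to the SMD (solvation model based on density) continuum model of toluene at B3LYP-D3(BJ)/def2-SVP, in electronic energy, raises the barrier, counted from the reactant at its lowest located minimum, by 1.3 kcal/mol. On the line beneath it, going from the gas phase to the SMD (solvation model based on density) continuum model of acetonitrile at B3LYP-D3(BJ)/def2-SVP, in electronic energy, raises the barrier, counted from the reactant at its lowest located minimum, by 2.5 kcal/mol. The column closes with a 9.9 kcal/mol barrier in electronic energy above the reactant at its lowest located minimum at B3LYP-D3(BJ)/def2-SVP in the gas phase. The blind forecast of 28.0 kcal/mol for the barrier in electronic energy above the reactant at its lowest located minimum at B3LYP-D3(BJ)/def2-SVP in the gas phase lies 18.1 kcal/mol over the calculated value. This step's reaction energy is better taken from ωB97M-V/def2-TZVP, which on the same geometries gives -39.0 kcal/mol. ωB97M-V/def2-TZVP also gives this step a barrier of 13.6 kcal/mol, though there it is not clearly the better level.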